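`N[C:3](C/[C:5](N)=[C:8](/N)O)=[O:7]`

Bonds that have to change sit among C3, C5, O7 and C8: `N[C:3](C/[C:5](N)=[C:8](/N)O)=[O:7]>>N[C:3]12C[C:5]1(N)[C:8](N)(O)[O:7]2`. A class here gathers steps in which the same bonds change; in this step a carbon-carbon bond forms, a carbon-oxygen bond forms, a carbon-carbon double bond becomes a single bond and a carbon-oxygen double bond becomes a single bond; its fellow members are steps that start from one molecule, from a public data set, recomputed here. In the steps of one class the same bonds change and the same ones share an atom; the members have at most 9 non-hydrogen atoms. The reactant is an open chain. At one end stands the amide group: C3 carries an amino group and is double-bonded to O7. A methylene links C3 to C5. C5 carries an amino group of its own and is double-bonded to C8, and C8 carries an amino group and a hydroxyl group. In the chain as drawn, C3, the methylene and C5 lie between O7 and C8. C3-C5 forms across the methylene, and C8-O7 forms between the two ends of the chain. C5-C8 drops to a single bond, C3-O7 drops to a single bond, and no bond breaks. At the saddle point the reacting atoms C3, C5, C8 and O7 form a ring of four atoms. The product has two fused rings sharing C3-C5: a three-membered ring of C3, the methylene and C5, and a four-membered ring of C3, C5, C8 and O7. C3 and C5 are the fusion atoms, each bearing an amino group; C8 bears an amino group and a hydroxyl group beside O7, which now bridges C3 and C8 by two single bonds. On geometries from B3LYP-D3(BJ)/def2-SVP throughout: electronic energies in the gas phase, with barriers from the minimum at the reactant end of the path. This step's barrier reads 58.0 kcal/mol at M06-2X/def2-TZVP and 56.8 kcal/mol at ωB97M-V/def2-TZVP, a move by -1.2 kcal/mol. The 118 steps of its class computed alike show -1.8 kcal/mol in the median for that change, eight of ten between -2.7 kcal/mol and -0.7 kcal/mol: this step lies inside that span. A next step of this class computed alike: its barrier at M06-2X/def2-TZVP plus the class's median, give or take 1.1 kcal/mol, is what to expect at ωB97M-V/def2-TZVP: it held in eight of ten or more of these steps. Taken as it is, this step's barrier at M06-2X/def2-TZVP misses the one at ωB97M-V/def2-TZVP by 1.2 kcal/mol; once the median is added the distance is 0.6 kcal/mol (the sum: 56.2 kcal/mol): within the allowance. The 118 steps counted include this step.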